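`FC(F)[C:2](/[CH:4]=[CH:7]/COC[CH:5]=[CH2:8])=[CH2:6]`

The reactant carries a difluoromethyl group on C2, and C2 also holds the methylene end C6 and the carbon C4. C4 is double-bonded to C7, and a conjugated diene runs from C6 through C2 and C4 to C7. C7 carries a tether of methylene, oxygen and methylene that ends at C5, and C5 is double-bonded to the terminal carbon C8. The step as drawn is `FC(F)[C:2](/[CH:4]=[CH:7]/COC[CH:5]=[CH2:8])=[CH2:6]>>FC(F)[C:2]1=[CH:4][C@@H:7]2COC[C@@H:5]2[CH2:8][CH2:6]1`. The step drawn here, read from left to right, is an intramolecular Diels-Alder reaction.

C7-C5 forms and C6-C8 forms. C2-C6 drops to a single bond, C5-C8 drops to a single bond, C7-C4 drops to a single bond, and C4-C2 rises to a double bond. The product `FC(F)C1=C[C@@H]2COC[C@@H]2CC1` has a six-membered ring of carbon atoms fused to a five-membered ring that holds the oxygen. The saddle point between the two ends has a cis ring fusion.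

How high is this step? One saddle point can carry several barriers, all correct. Which kind of energy is meant, and from which starting point is the count made?

What follows is electronic energy at ωB97M-V/def2-TZVP on geometries from B3LYP-D3(BJ)/def2-SVP in the gas phase, with each barrier counted from the reactant at its lowest located minimum, wherever nothing else is named. The climb to the saddle point comes to a barrier of 23.8 kcal/mol in electronic energy above the reactant at its lowest located minimum at ωB97M-V/def2-TZVP//B3LYP-D3(BJ)/def2-SVP in the gas phase. With zero-point energy, the same saddle point stands at a barrier of 24.6 kcal/mol in electronic energy with zero-point energy above the reactant at its lowest located minimum at ωB97M-V/def2-TZVP//B3LYP-D3(BJ)/def2-SVP in the gas phase. Enthalpy is the next kind, and here the step has a barrier of 23.3 kcal/mol in enthalpy above the reactant at its lowest located minimum at ωB97M-V/def2-TZVP//B3LYP-D3(BJ)/def2-SVP in the gas phase.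

Free energy is the next stop, where the calculation places a barrier of 27.3 kcal/mol in free energy (harmonic, 1 atm) above the reactant at its lowest located minimum at ωB97M-V/def2-TZVP//B3LYP-D3(BJ)/def2-SVP in the gas phase. Seen as a shift, at B3LYP-D3(BJ)/def2-SVP in the gas phase, free energy (harmonic, 1 atm) in place of electronic energy raises the barrier, counted from the reactant at its lowest located minimum, by 3.5 kcal/mol.

The treatment of low modes after Grimme gives each vibration an entropy between that of a harmonic oscillator and that of a free rotor, nearer the rotor the softer the vibration, while zero-point energy and enthalpy stay harmonic. With that treatment, the saddle point stands at a barrier of 26.5 kcal/mol in free energy (low modes after Grimme, 1 atm) above the reactant at its lowest located minimum at ωB97M-V/def2-TZVP//B3LYP-D3(BJ)/def2-SVP in the gas phase.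

The standard state comes next. The two treatments give a barrier of 27.3 kcal/mol in free energy (harmonic, 1 M) above the reactant at its lowest located minimum at ωB97M-V/def2-TZVP//B3LYP-D3(BJ)/def2-SVP in the gas phase and a barrier of 26.5 kcal/mol in free energy (low modes after Grimme, 1 M) above the reactant at its lowest located minimum at ωB97M-V/def2-TZVP//B3LYP-D3(BJ)/def2-SVP in the gas phase.

So far the count has started from the reactant at its lowest located minimum. The minimum at the reactant end of the path is a starting point of its own, and from it the step has a barrier of 21.1 kcal/mol in electronic energy above the minimum at the reactant end of the path at ωB97M-V/def2-TZVP//B3LYP-D3(BJ)/def2-SVP in the gas phase.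

Where does the step lead? The path ends with a reaction energy of -46.0 kcal/mol in electronic energy between the minima at the two ends of the path at ωB97M-V/def2-TZVP//B3LYP-D3(BJ)/def2-SVP in the gas phase. The step also has a reaction energy of -42.9 kcal/mol in electronic energy between the minima at the two ends of the path at B3LYP-D3(BJ)/def2-SVP in the gas phase.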